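Which bonds change in `FC(F)(F)[c:4]1[n:6][n:5][n:1](-c2ccoc2)[n:2]1>>FC(F)(F)[C:4]#[N+:2][N-:1]c1ccoc1.[N:6]#[N:5]`, and what barrier does the calculation give for it?

Two bonds have to break, C4-N6 and N1-N5, and the other changes all lie in bonds that are already there. As drawn, from left to right, this step is a loss of dinitrogen from a 2,5-disubstituted tetrazole to a nitrile imine.

Let us take the reactant slowly. `FC(F)(F)[c:4]1[n:6][n:5][n:1](-c2ccoc2)[n:2]1` has a tetrazole ring of five atoms: going round it you meet C4, N6, N5, N1 and N2, and N2 closes back onto C4. That makes one carbon and four nitrogens in the ring. Two ring atoms carry a substituent, C4 and N1. C4 holds a trifluoromethyl group. N1 holds a furan ring, joined through a furan carbon that has no bond to the furan oxygen. N5, N6 and N2 carry no substituent and no hydrogen. No bond inside the trifluoromethyl group or the furan ring changes.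

Now cut the ring along the two breaking bonds. With C4-N6 and N1-N5 gone, the ring is open and its atoms divide into two sets: C4, N2 and N1 on one side, N5 and N6 on the other. The first set is the open chain `FC(F)(F)[C:4]#[N+:2][N-:1]c1ccoc1`. What is new in it is the triple bond C4-N2, with a formal positive charge on N2 and a formal negative charge on N1. C4 bears the trifluoromethyl group and that triple bond; N1 bears the furan ring and its bond to N2. The second set leaves as the free molecule `[N:6]#[N:5]`, and N5-N6 is its triple bond.

Geometries from B3LYP-D3(BJ)/def2-SVP; on them electronic energies in the gas phase, barriers from the reactant at its lowest located minimum. This step's barrier reads 47.3 kcal/mol at M06-2X/def2-TZVP and 48.1 kcal/mol at ωB97M-V/def2-TZVP, a move by +0.8 kcal/mol. The 171 steps of its class computed alike show +1.3 kcal/mol in the median for that change, eight of ten between +0.7 kcal/mol and +1.8 kcal/mol: this step lies inside that span. In eight of ten or more of these steps the class's median, added to the barrier at M06-2X/def2-TZVP, gave the barrier at ωB97M-V/def2-TZVP to within 0.6 kcal/mol: on a next step of the class computed alike allow for that much. For this step the sum is 48.6 kcal/mol and the barrier at ωB97M-V/def2-TZVP 48.1 kcal/mol: 0.5 kcal/mol apart, within the allowance; taken as it is, the barrier at M06-2X/def2-TZVP misses that at ωB97M-V/def2-TZVP by 0.8 kcal/mol; this step is one of the 171 steps counted.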